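Start with the two molecules as drawn. In `Fc1ccc(C[C:4]#[CH:5])cc1` the triple bond sits at the end of the chain: C5 carries one hydrogen, and C4 carries the methylene group that leads to the ring. The benzene ring has six members and carries fluorine opposite that methylene group. The partner, `C[S:2][OH:6]`, has a methyl group on S2 and a hydrogen, H6, on O6. Sulfur and that hydrogen both have to land on the carbons of the triple bond, and the drawing leaves two ways of doing it.

One way is `Fc1ccc(C[C:4]#[CH:5])cc1.C[S:2][OH:6]>>C[S@@:2]([C:4](Cc1ccc(F)cc1)=[CH2:5])=[O:6]`. Here S2 goes to C4 and H6 goes to C5: C5-H6 and C4-S2 form, and O6-H6 breaks. The other way is `Fc1ccc(C[C:4]#[CH:5])cc1.C[S:2][OH:6]>>C[S@:2](/[CH:5]=[CH:4]/Cc1ccc(F)cc1)=[O:6]`. Here S2 goes to C5 and H6 goes to C4: C4-H6 and C5-S2 form, and O6-H6 breaks. Each way makes two new bonds and breaks one, and each product has a carbon-carbon double bond where the triple bond stood. In `[CH2:5]=[C:4](Cc1ccc(F)cc1)[S@:2](C)=[O:6]`, C4 bears both sulfur and the chain, and C5 is a methylene end. In `C[S@@:2](=[O:6])/[CH:5]=[CH:4]/Cc1ccc(F)cc1`, C5 bears sulfur and its original hydrogen, and C4 bears the chain and the former H6. In both products S2 has three neighbours: the methyl carbon, O6 and its new carbon. O6 has lost its hydrogen and is drawn doubly bonded to sulfur.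

The starting pair is common to both routes, and only the choice of carbon differs. How far have the new bonds come at each transition state? How high is each barrier? For how far a bond has come, bond orders are Wiberg bond orders in the IAO basis, at B3LYP-D3(BJ)/def2-SVP.

Take sulfur on C4 to begin with. The optimised structure has C5-H6 at 1.46 Å and C4-S2 at 2.37 Å and O6-H6 at 1.16 Å at the transition state of the sulfur at more substituted carbon path. In bond order, C5-H6 stands at 37% of its change in bond order, and C4-S2 stands at 46% of its change in bond order.

Now put sulfur on C5. The computed structure shows C4-H6 at 1.45 Å and C5-S2 at 2.35 Å and O6-H6 at 1.16 Å at the transition state of the sulfur at less substituted carbon path. As for bond order, C4-H6 stands at 37% of its change in bond order, and C5-S2 stands at 46% of its change in bond order.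

How high are the two barriers, counted from the same starting pair? Unless the sentence names something else, read every energy as electronic energy at ωB97M-V/def2-TZVP on geometries from B3LYP-D3(BJ)/def2-SVP in the gas phase and every barrier as measured from the separated molecules. In the calculation, going from the sulfur at more substituted carbon path to the sulfur at less substituted carbon path raises the barrier in electronic energy above the separated molecules at ωB97M-V/def2-TZVP//B3LYP-D3(BJ)/def2-SVP in the gas phase by 5.6 kcal/mol, from 10.0 kcal/mol to 15.6 kcal/mol. On those barriers, the sulfur at more substituted carbon path is favoured over the sulfur at less substituted carbon path, of the paths computed.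

Where do the two transition states stand side by side? On their place along the path, the transition state is central in both paths. The bond that breaks comes next: the two paths are about the same in the O6-H6 distance and the share of its change in bond order that O6-H6 has made, all at the transition state. The transfer of H6 gets its own look on each route. Starting from the route with sulfur on C4, at the transition state of the sulfur at more substituted carbon path, O6-H6 and C5-H6 are about equally far along. On the other route, O6-H6 and C4-H6 are about equally far along at the transition state of the sulfur at less substituted carbon path.

What about the two products, set against the starting pair? The reaction energy in electronic energy between the separate, relaxed molecules of the two sides at ωB97M-V/def2-TZVP//B3LYP-D3(BJ)/def2-SVP in the gas phase on the sulfur at more substituted carbon path, -32.6 kcal/mol, and that on the sulfur at less substituted carbon path, -32.5 kcal/mol, are about the same.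

One last comparison of the barriers remains: the barrier in electronic energy above the separated molecules at B3LYP-D3(BJ)/def2-SVP in the gas phase on the sulfur at more substituted carbon path, 3.7 kcal/mol, is lower than that on the sulfur at less substituted carbon path, 8.8 kcal/mol.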